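`Br[C:9]#[N+:7][O-:5].FC(F)(F)[CH:2]=[O:6]>>FC(F)(F)[C@H:2]1[O:5][N:7]=[C:9](Br)[O:6]1`

`[CH:9]#[N+:7][O-:5].FC(F)(F)[CH:2]=[O:6]>>FC(F)(F)[C@@H:2]1[O:5][N:7]=[CH:9][O:6]1`

Read from left to right, both reactions drawn here are of one class: each is a 1,3-dipolar cycloaddition of a nitrile oxide to a carbonyl group.

The single change between the two structures lies on C9: the bromo member carries a bromine atom there, the hydrogen member a hydrogen atom. C9 is itself a reacting atom, and the varied group sits directly on it, on an atom that gains a bond. Everything else in the two drawings is alike, apart from the configuration drawn at C2 in the products, which is arbitrary: each reaction gives both enantiomers. Each nitrile oxide is a chain of three atoms, with C9 triply bonded to N7 and N7 singly bonded to O5; N7 bears a formal positive charge and O5 a formal negative one. The partner in both members is the same aldehyde, whose carbonyl carbon C2 is double-bonded to O6 and bears a hydrogen atom and a trifluoromethyl group. Two bonds form, C9-O6 and O5-C2. None of the drawn connections breaks: C9-N7 drops to a double bond, and O6-C2 drops to a single bond. Each product is a ring of five atoms, running C2, O5, N7, C9, O6 and back to C2. The trifluoromethyl group stays on the ring at C2, and the bromine or hydrogen atom stays at C9.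

At 1.0 kcal/mol or less a gap counts as too close to call; the kind of energy and the medium stay the same throughout: electronic energy, in the gas phase; one set of geometries, from B3LYP-D3(BJ)/def2-SVP, serves both levels; the zero of both barriers is the separated molecules.

The barriers at B3LYP-D3(BJ)/def2-SVP are 4.6 kcal/mol for the bromo member and 8.6 kcal/mol for the hydrogen member, a gap of 4.0 kcal/mol with the bromo member as the lower.

The bromo member comes to a barrier of 6.7 kcal/mol at B3LYP-D3(BJ)/def2-TZVP, the hydrogen member to one of 10.9 kcal/mol: the two lie 4.2 kcal/mol apart, and the bromo member has the lower barrier.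

Between B3LYP-D3(BJ)/def2-SVP and B3LYP-D3(BJ)/def2-TZVP the two barriers move by +2.1 kcal/mol (the bromo member) and +2.3 kcal/mol (the hydrogen member); taken as the hydrogen member's barrier less the bromo member's, the gap is +4.0 kcal/mol at B3LYP-D3(BJ)/def2-SVP and +4.2 kcal/mol at B3LYP-D3(BJ)/def2-TZVP, a move of 0.2 kcal/mol.

With 38 pairs of 39 reactions of this class counted, the sizes of the moves have these medians: 2.5 kcal/mol for a barrier, 0.3 kcal/mol for a gap; for eight of ten gaps the move is 0.7 kcal/mol or less; among the 33 pairs with a called gap at B3LYP-D3(BJ)/def2-SVP the order is the same at B3LYP-D3(BJ)/def2-TZVP for 29, the other way round for none and too close to call for 4; this pair is one of those counted.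

For a further pair of this class, the gap at B3LYP-D3(BJ)/def2-SVP carries over to B3LYP-D3(BJ)/def2-TZVP as it is, within 0.7 kcal/mol in eight cases of ten; against a gap's 0.3 kcal/mol, a barrier's own median move is 2.5 kcal/mol: twice as much or more; how true either level is lies outside these numbers.

The gap of this pair moves by 0.2 kcal/mol, which lies within the 0.7 kcal/mol of eight in ten; and the order stands: the lower barrier is the bromo member's at B3LYP-D3(BJ)/def2-SVP and at B3LYP-D3(BJ)/def2-TZVP.

How often such an estimate holds was counted on some computed cases of the class; for further cases it may hold less often.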